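A forecaster facing this case had the structures in view, along with the bonds that change, the level and the medium; it had no energy, no length and no bond order from the calculation. The step as drawn is `O=[C:1]1[CH:9]=[C:5](C2OCCO2)[C@H:2]1F>>O=[C:1]=[CH:9]/[C:5](C1OCCO1)=[CH:2]\F`. As drawn, from left to right, this step is an electrocyclic ring opening of a cyclobutenone to a vinylketene.

C1 is the carbonyl carbon of the four-membered ring, C2 carries the fluorine, C9 and C5 are the two alkene carbons, and C5 also bears a cyclic acetal. Going from the left side to the right, C1-C2 breaks, C1-C9 rises to a double bond, C5-C2 rises to a double bond and C9-C5 drops to a single bond.

The forecaster reasoned that the fluorine would have to rotate inward, toward the forming ketene. It argued that an electronegative atom with lone pairs should prefer the outward rotation, because its filled orbitals would repel the occupied orbital developing at that terminus. The forecaster judged that the empty in-plane orbital of the forming ketene might soften this preference and would leave it unreversed. The ketene was expected to act as a good sink for the opening, and the acetal group was expected to remain a spectator. The forecaster assumed a reference barrier for the parent opening and added a penalty for the inward fluorine. It pictured a transition state with the breaking bond stretched but unbroken and the ring partly twisted. It reasoned that a reaction releasing energy overall would still need stretching and torsion before the cumulene could form, and it concluded that the transition state would be central.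

The optimised structures have C1-C2 at 1.57 Å at the reactant end of the path and C1-C2 at 2.11 Å at the transition state. The forecast of 2.10 Å for C1-C2 was 0.01 Å too short, which counts as a hit.

Energies come next, and energies are given in electronic energy at ωB97M-V/def2-TZVP//B3LYP-D3(BJ)/def2-SVP in the gas phase, unless something else is named, and a barrier is counted from the minimum at the reactant end of the path. The balance of the step is a reaction energy of -4.9 kcal/mol in electronic energy between the minima at the two ends of the path at ωB97M-V/def2-TZVP//B3LYP-D3(BJ)/def2-SVP in the gas phase. The calculation gives a barrier in electronic energy above the minimum at the reactant end of the path at ωB97M-V/def2-TZVP//B3LYP-D3(BJ)/def2-SVP in the gas phase that comes to 36.8 kcal/mol. The blind forecast of 31.0 kcal/mol for the barrier in electronic energy above the minimum at the reactant end of the path at ωB97M-V/def2-TZVP//B3LYP-D3(BJ)/def2-SVP in the gas phase was 5.8 kcal/mol too low.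

The electronic picture of the structures remains to be read, and bond orders are Wiberg bond orders in the IAO basis and charges are IAO charges, at B3LYP-D3(BJ)/def2-SVP. The carbonyl carbon carries a charge of 0.36 e on C1 at the reactant end of the path and a charge of 0.39 e on C1 at the transition state. The fluorine-bearing carbon has a charge of 0.13 e on C2 at the reactant end of the path and a charge of 0.06 e on C2 at the transition state. The calculation finds C1-C2 with a bond order of 0.41 and C1-C9 with a bond order of 1.34. Beside these stand C5-C2 with a bond order of 1.29 and C9-C5 with a bond order of 1.39. C1-C2 stands at 57% of its change in bond order. Along the path the bonds change in one stage. The blind forecast that the transition state would be central holds: this is a central transition state.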